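As drawn, the substrate `C/C=C/[CH2:3][Br:2]` carries Br2 on a methylene carbon, C3, whose only carbon neighbour is one end of a carbon-carbon double bond; a methyl group sits on the other end of that double bond, trans to the bromomethyl arm. The second reactant is a free bromide ion, `[Br-:7]`. In the step under discussion Br7-C3 forms and C3-Br2 breaks, and what leaves is again a bromide ion. The organic product `C/C=C/[CH2:3][Br:7]` is the same molecule as the substrate, with one bromine atom exchanged for the other.

The forecaster reasoned that entering and leaving group are the same element, so that the energy should return to its starting value. For the height of the saddle point, the forecaster argued that a primary carbon should be open to approach from the side opposite Br2. It reasoned further that the neighbouring double bond would mix with the partial bonds at C3 and would stabilise the saddle point relative to a saturated primary bromide. The remote methyl group was expected to add slightly to this effect. The forecaster judged bromide to be both a capable nucleophile and a good leaving group. It thought that an anion in a polar aprotic continuum would be a fairly energetic starting point, so that the climb from the free species should be moderate.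

A convention is needed at this point: unless something else is named, an energy here is an electronic energy at ωB97M-V/def2-TZVP on geometries from B3LYP-D3(BJ)/ma-def2-SVP (with p functions on hydrogen) in a conductor-like polarizable continuum model of acetonitrile, and a barrier is counted from the separated molecules; the geometries were optimised in that medium too. For the exchange as a whole the calculation gives a reaction energy of 0.0 kcal/mol in electronic energy between the separate, relaxed molecules of the two sides at ωB97M-V/def2-TZVP//B3LYP-D3(BJ)/ma-def2-SVP (with p functions on hydrogen) in a conductor-like polarizable continuum model of acetonitrile. The blind forecast of 0.0 kcal/mol for the reaction energy in electronic energy between the separate, relaxed molecules of the two sides at ωB97M-V/def2-TZVP//B3LYP-D3(BJ)/ma-def2-SVP (with p functions on hydrogen) in a conductor-like polarizable continuum model of acetonitrile was exactly right, which counts as a hit.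

The height of the saddle point is a quantity with several correct values. With the free ion and the free bromide as the zero, the computed result is a barrier in electronic energy above the separated molecules at ωB97M-V/def2-TZVP//B3LYP-D3(BJ)/ma-def2-SVP (with p functions on hydrogen) in a conductor-like polarizable continuum model of acetonitrile that comes to 14.7 kcal/mol. On this number, the blind forecast of 13.0 kcal/mol for the barrier in electronic energy above the separated molecules at ωB97M-V/def2-TZVP//B3LYP-D3(BJ)/ma-def2-SVP (with p functions on hydrogen) in a conductor-like polarizable continuum model of acetonitrile was 1.7 kcal/mol too low, which counts as a hit.

The first variable is the starting point of the count. Ion and substrate also form a complex, and from that minimum the same saddle point stands at a barrier in electronic energy above the complex of the two partners at ωB97M-V/def2-TZVP//B3LYP-D3(BJ)/ma-def2-SVP (with p functions on hydrogen) in a conductor-like polarizable continuum model of acetonitrile that comes to 16.4 kcal/mol.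

The second variable is the level of theory applied to unchanged geometries: the barrier in electronic energy above the separated molecules in a conductor-like polarizable continuum model of acetonitrile, always with the saddle point and the minima on both sides as optimised at B3LYP-D3(BJ)/ma-def2-SVP (with p functions on hydrogen), comes to 8.4 kcal/mol at B3LYP-D3(BJ)/ma-def2-SVP (with p functions on hydrogen), 8.3 kcal/mol at B3LYP-D3(BJ)/def2-TZVP, 12.6 kcal/mol at PBE0-D3(BJ)/def2-TZVP, 15.1 kcal/mol at ωB97X-D/def2-TZVP and 14.7 kcal/mol at ωB97M-V/def2-TZVP.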